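`O=c1o[cH:8][c:7](C(F)(F)F)[cH:1][cH:4]1.FC(F)[C:5]#[CH:6]>>O=C1O[C@H:8]2[C:7](C(F)(F)F)=[CH:1][C@@H:4]1[C:5](C(F)F)=[CH:6]2`

`O=c1o[cH:8][c:7](C(F)(F)F)[cH:1][cH:4]1.[CH:5]#[CH:6]>>O=C1O[C@@H:8]2[C:7](C(F)(F)F)=[CH:1][C@H:4]1[CH:5]=[CH:6]2`

One class holds both reactions shown: taken from left to right as drawn, either one is a Diels-Alder reaction of a 2-pyrone with an alkyne.

Both left-hand sides hold the same pyrone, which carries the trifluoromethyl group on C7 and hydrogen on C1, C4 and C8; in its ring, C8 is bonded to the ring oxygen and C4 to the carbonyl carbon. Beside it stands an alkyne with the triple bond C5-C6 and hydrogen on C6. In the difluoromethyl member, C5 of this alkyne carries the difluoromethyl group; in the hydrogen member, C5 carries hydrogen. Each right-hand side is one bicyclic lactone with C4 and C8 as bridgeheads. These two atoms are linked through the carbonyl carbon and ring oxygen of the lactone, through C1 and C7, and through C5 and C6. The bond changes are the same in both members. C4-C5 and C8-C6 are new bonds, present on the right-hand side and absent on the left. No bond between two atoms is gone. C5-C6 is a triple bond on the left and a double bond on the right. C4-C1 and C7-C8 drop to single bonds, and C1-C7 rises to a double bond. The one group that differs sits directly on C5, an atom whose bonds change. On the left-hand side it stands on the alkyne carbon C5, and on the right-hand side on C5 of the double bond C5-C6, with the bridgehead C4 as neighbour.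

Two reaction energies within 1.0 kcal/mol of each other are too close to call; otherwise the more negative one is named as the lower; right-hand side less left-hand side, taken between the separate, relaxed molecules of the two sides: that is either member's reaction energy; gas phase and electronic energy are common to the four reaction energies; the structures of reactants and products were optimised once, at B3LYP-D3(BJ)/def2-SVP, and both levels use them.

The difluoromethyl member's reaction energy at B3LYP-D3(BJ)/def2-SVP amounts to -43.6 kcal/mol, the hydrogen member's to -39.7 kcal/mol: a difference of 3.9 kcal/mol, and the difluoromethyl member lies lower.

At ωB97M-V/def2-TZVP the reaction energy of the difluoromethyl member is -44.9 kcal/mol and that of the hydrogen member -41.0 kcal/mol: a difference of 3.9 kcal/mol, and the difluoromethyl member lies lower.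

Run the hydrogen member's reaction forwards and the difluoromethyl member's backwards, on paper: the energy of that exchange is the hydrogen member's reaction energy less the difluoromethyl member's.

From B3LYP-D3(BJ)/def2-SVP to ωB97M-V/def2-TZVP, -1.3 kcal/mol is the shift of the difluoromethyl member's reaction energy and -1.3 kcal/mol that of the hydrogen member's; the difference is +3.9 kcal/mol both times: unchanged to the tenth.

Within the class (550 counted pairs from 320 reactions), by size, reaction energies shift by 2.0 kcal/mol in the median and differences change by 0.4 kcal/mol; eight in ten differences change by no more than 0.9 kcal/mol; ranking is possible at B3LYP-D3(BJ)/def2-SVP for 430 pairs: at ωB97M-V/def2-TZVP the ranking comes out the same in 405, opposite in none, too close to call in 25; this pair is one of the pairs counted for the class.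

In the case of one more pair from this class, no correction is applied: the difference at B3LYP-D3(BJ)/def2-SVP is taken over at ωB97M-V/def2-TZVP, and eight times out of ten that misses by 0.9 kcal/mol or less; of the 430 ranked pairs the ranking survives in 405; one reaction energy alone shifts by 2.0 kcal/mol in the median, at least double the 0.4 kcal/mol of a difference; what is measured is the change of level, not the error of either level.

In this pair the difference is the same to the tenth at both settings, within the rule's 0.9 kcal/mol; the difluoromethyl member stays the lower member, at B3LYP-D3(BJ)/def2-SVP and at ωB97M-V/def2-TZVP.

How often such an estimate holds was counted on some computed cases of the class; for further cases it may hold less often.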